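In `[H]/N=[C:5](\C)[O:2][CH2:8][OH:3]>>[O:2]=[CH2:8].[H]/N=[C:5](\C)[OH:3]`, the bond to be made is C5-O3, and the bonds to be broken are C5-O2 and C8-O3. Steps of two public data sets, computed anew, with the same pattern of forming, breaking and order-changing bonds between the same elements make up its class.

What is the starting molecule? It is the open chain `[H]/N=[C:5](\C)[O:2][CH2:8][OH:3]`. Its carbon C5 bears a methyl group and is double-bonded to a nitrogen that carries one hydrogen. The oxygen O2 bridges C5 and the methylene carbon C8. The oxygen O3 stands on C8 as a hydroxyl group, and the hydrogen on O3 is the chain's end.

What happens at the two carbons? C5 gives up O2 and takes O3 in its place, and C5-O3 is the new bond. C8 gives up O3 and keeps O2. C5-O2 breaks, C8-O3 breaks, and C8-O2 rises to a double bond. The hydrogen on O3 stays on O3 throughout the drawn change, and the methyl group and the nitrogen stay on C5.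

What comes out? One molecule becomes two. The first is formaldehyde, `[CH2:8]=[O:2]`, in which C8 bears its two hydrogens and a double bond to O2. The second is `[H]/N=[C:5](\C)[OH:3]`, in which C5 now bears a hydroxyl group made of O3.

What shape do the reacting atoms take on the way? At the saddle point, C5, O2, C8 and O3 form a ring of four atoms.

The geometries come from B3LYP-D3(BJ)/def2-SVP; the barriers, electronic energies in the gas phase, count from the minimum at the reactant end of the path. This step's barrier reads 62.7 kcal/mol at M06-2X/def2-TZVP and 59.5 kcal/mol at ωB97M-V/def2-TZVP, a move by -3.2 kcal/mol. Among the 112 steps of its class computed alike the median move is -3.6 kcal/mol; between -5.0 kcal/mol and -2.8 kcal/mol lie eight of ten: this step lies inside that span. The barrier at M06-2X/def2-TZVP with the class's median added came within 1.4 kcal/mol of the barrier at ωB97M-V/def2-TZVP in eight of ten or more of these steps: allow for as much on a next step of the class. On this step itself 62.7 kcal/mol with the median added gives 59.1 kcal/mol, 0.4 kcal/mol from the 59.5 kcal/mol at ωB97M-V/def2-TZVP: within that allowance; without the median added the miss is 3.2 kcal/mol; this step is one of the 112 steps counted.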